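`Cl[C:3]#[N+:4][O-:6].COC[C:9](C(=O)OC)=[CH2:5]`

The ring of atoms in which the bonds change, five members at the transition state, is C3, N4, O6, C5 and C9 in `Cl[C:3]#[N+:4][O-:6].COC[C:9](C(=O)OC)=[CH2:5]>>COC[C@@:9]1(C(=O)OC)[C:3](Cl)=[N:4][O:6][CH2:5]1`. In that transition state the ester carbonyl group is s-trans to the reacting C9-C5 double bond. Note to self: read each partner on its own, atom by atom. The chlorinated partner, `[O-:6][N+:4]#[C:3]Cl`, is a short chain of three heavy atoms behind its chlorine: C3 carries the chlorine and is triple-bonded to N4, and N4 is singly bonded to O6. Formal charges sit on this chain, plus on N4 and minus on O6. The other partner, `[CH2:5]=[C:9](COC)C(=O)OC`, is an alkene. C5 is its plain methylene end, double-bonded to C9, and C9 carries two groups, a methoxymethyl group and a methyl ester.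

Which ends meet? The drawn product, `COC[C@:9]1(C(=O)OC)[CH2:5][O:6][N:4]=[C:3]1Cl`, settles that: C3 is tied to C9, and O6 is tied to C5. So the carbon end of the chlorinated partner goes to the substituted alkene carbon, and the oxygen end goes to the methylene. Two new bonds form, C3-C9 and O6-C5. In the same step C3-N4 drops to a double bond and C9-C5 drops to a single bond. O6-N4 is drawn single on both sides, and the formal charges on N4 and O6 are gone from the product.

The product is a neutral five-membered ring, running C9, C3, N4, O6, C5 and back to C9, with the ring oxygen bonded to the ring nitrogen. Chlorine stays on C3, now double-bonded to N4. C9 ends up quaternary: it holds the ester, the methoxymethyl group and its two ring neighbours, C3 and C5, and it is a stereocentre as drawn. The ester and the ether linkage take no part in the bond changes as drawn. All of this belongs to one step with one saddle point.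

No structure was relaxed in a solvent: each number there rests on single points at the gas-phase geometries and is set against the gas phase; energies are electronic, at B3LYP-D3(BJ)/def2-SVP, the barrier counted from the complex of the two partners; 0.5 kcal/mol or less counts as about the same. The calculation gives a barrier of 8.3 kcal/mol in the gas phase. With the conductor-like model, acetonitrile raises the barrier by 0.8 kcal/mol; toluene raises it by 0.4 kcal/mol: the second counts as about the same as in the gas phase. With SMD, acetonitrile raises the barrier by 0.3 kcal/mol; toluene raises it by 0.3 kcal/mol: both count as about the same as in the gas phase. For each solvent the two continuum models, the conductor-like one and SMD, give barriers within 0.5 kcal/mol of each other. Charges are IAO charges. The labelled atoms are C3, the carbon bearing chlorine, then N4 and O6 of the same partner, C5, the methylene end, and C9, the carbon bearing the ester and the methoxymethyl group; at them C3-C9 and O6-C5 form, C3-N4 drops to a double bond and C9-C5 drops to a single bond. The labelled atoms bear 0.20 e less charge, whatever its sign, at the transition state than at the reactant end of the path. Of every 100 of the 7,221 steps computed alike whose labelled atoms bear over 0.10 e less charge, signs aside, at the transition state, acetonitrile in the conductor-like model lowers the barrier in 31, leaves it about the same in 37 and raises it in 32: this step is one of the 32 with the higher barrier; in SMD acetonitrile leaves this step's barrier about the same.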